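A sceptic starts at the reactant end of the path, with what is drawn: `[N-:2]=[N+:9]=[O:5].COC[CH:4]=[C:6](C)C>>COC[C@@H:4]1[N:2]=[N:9][O:5][C:6]1(C)C`. The step drawn here, read from left to right, is a 1,3-dipolar cycloaddition of nitrous oxide to an alkene.

Read the partners atom by atom. In `[N-:2]=[N+:9]=[O:5]` three atoms stand in a chain, N2, N9 and O5, with the negative formal charge on N2 and the positive one on N9. In `COC[CH:4]=[C:6](C)C` the double bond joins C4 and C6; C4 bears the methoxymethyl group and a hydrogen, and C6 bears two methyl groups. Now compare `COC[C@@H:4]1[N:2]=[N:9][O:5][C:6]1(C)C`. Two bonds form: N2-C4 is a new bond, and O5-C6 is a new bond. C6-C4 drops to a single bond, and O5-N9 drops to a single bond. The drawn product holds a ring of five atoms, C4, N2, N9, O5 and C6, with N2 and N9 joined by a double bond. N9 gains no bond to carbon. The methoxymethyl group and both methyl groups stay outside the bonds that change.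

A drawing is silent on heights and distances. Each of those has to come from the calculation, and two conventions govern them: the level is B3LYP-D3(BJ)/def2-SVP in the gas phase, the energies are given in electronic energy and a barrier is counted from the complex of the two partners, unless something else is named, and the bond orders are of Wiberg's kind, in the IAO basis.

What separates O5 from C6, and N2 from C4, at a point on the climb? Once 26% of the stretch of the path in which the bonds change lies behind, the electronic energy at B3LYP-D3(BJ)/def2-SVP in the gas phase has come to 23.6 kcal/mol above the complex of the two partners; O5-C6 measures 2.30 Å (bond order 0.15), N2-C4 measures 2.19 Å (0.24).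

Where does the transition state lie? The transition state comes at 42% of the stretch of the path in which the bonds change.

How high is that saddle point, counted at each of two levels? The climb comes out as a 25.8 kcal/mol barrier above the complex of the two partners, in electronic energy at B3LYP-D3(BJ)/def2-SVP in the gas phase. Beside it stands a 29.4 kcal/mol barrier above the complex of the two partners, in electronic energy at ωB97M-V/def2-TZVP//B3LYP-D3(BJ)/def2-SVP in the gas phase.

Does the transition state count as early or as late, judged by the bond orders of the two forming bonds? At the transition state the two forming bonds stand, on average, at 38% of their change in bond order; under 40% counts as early and over 60% as late, so it is early; the per cent of the stretch measures something else, the place on the way. As for the form of the route, the path runs in one stage.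

Which distances and bond orders do O5-C6 and N2-C4 reach on the far side of the saddle point? Once 98% of the stretch of the path in which the bonds change lies behind, the electronic energy at B3LYP-D3(BJ)/def2-SVP in the gas phase has come to 0.5 kcal/mol below the complex of the two partners; O5-C6 measures 1.60 Å (bond order 0.80), N2-C4 measures 1.52 Å (0.94). At 98% of that stretch the path is not yet at its end: the energy there lies 5.5 kcal/mol above the minimum at the product end of the path. The calculation gives a reaction energy of -6.0 kcal/mol between the minima at the two ends of the path, in electronic energy at B3LYP-D3(BJ)/def2-SVP in the gas phase.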